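How high is the barrier when the substrate `c1cc(ccc1[N+](=O)[O-])CNC(=O)c1c(cccn1)[O-]` meets the allyl bromide `C=CCBr`, and how long are the two changing bonds at the transition state?

The forecaster could see the structures, the bonds that change, the level, the medium and the question; it could see no number of the calculation. The reaction as drawn is `c1c(ccc(c1)CNC(c1nccc[c:8]1[O-:2])=O)[N+]([O-])=O.[CH2:6]([Br:5])C=C>>c1cc[c:8](c(n1)C(NCc1ccc(cc1)[N+]([O-])=O)=O)[O:2][CH2:6]C=C.[Br-:5]`. What happens here is a substitution of halide by an aryloxide. Between the two sides, O2-C6 forms and C6-Br5 breaks. The substrate carries its formal negative charge on O2, and the product side carries it on bromide. O2 stands on C8 of a pyridine ring, and C8 is next to the ring carbon that bears the amide group.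

The forecaster reasoned that the oxygen anion would be a weak nucleophile because its charge would spread into the pyridine ring. The ring nitrogen and the carbonyl group should withdraw electron density as well. It reasoned that the amide hydrogen would hold O2 and would have to loosen that hold as the oxygen reached C6. The forecaster argued that the remote nitrobenzyl group would mainly stabilise the bound reactants. All this should raise the barrier above that of a simple alkoxide. Against this, the forecaster thought the allyl group should help, and bromide should be a good leaving group. In the forecaster's view the vinyl group would overlap with the partly vacant orbital at C6. From these opposing effects the forecaster inferred one value for the barrier. The forecaster also inferred one length for C6-Br5 and one for O2-C6 at the saddle.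

Energies and geometries were produced by OrbMol v2, which is a neural network potential. Gas-phase electronic energy is meant, measured from the two partners' complex, where nothing else is named. The step comes with a 16.9 kcal/mol barrier; the blind guess of 14.0 kcal/mol for the barrier was 2.9 kcal/mol too low. The path started from a single initial conformer.

Now the two bonds. The charges and the Wiberg bond orders are from GFN2-xTB. For the breaking bond, the saddle point has C6-Br5 with a bond order of 0.43 at the saddle. The reactants show a C6-Br5 separation of 1.97 Å at the start of the path, and the saddle point shows C6-Br5 at 2.51 Å in the transition state. The guess of 2.33 Å for C6-Br5 ended up 0.18 Å too short.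

On the oxygen, the saddle point shows C8-O2 with a bond order of 1.26 and O2-C6 with a bond order of 0.33. The product shows O2-C6 of length 1.45 Å at the path's end. The saddle point has O2-C6 at 2.00 Å at the saddle point, and the guess of 1.98 Å for O2-C6 turned out 0.02 Å too short. The potential imitates ωB97M-V in def2-TZVPD.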